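The forecaster's first thought would go to the five-membered ring of the reactant. The reaction as drawn is `CC(C)O[C:1]1=[C:9](C(F)(F)F)[N:6](C)[C:3](=[O:5])[C:2]1=O>>CC(C)O[C:1](/[C:9](C(F)(F)F)=[N:6]/C)=[C:2]=O.[C-:3]#[O+:5]`. As drawn, from left to right, this step is a loss of carbon monoxide from a pyrrole-2,3-dione to an imidoylketene.

What can be read off the drawing? The ring holds C1, C2, C3, N6 and C9. C1 bears the isopropoxy group, C9 the trifluoromethyl group and N6 a methyl group, while C2 and C3 each carry a carbonyl oxygen. Two bonds break, N6-C3 and C3-C2, and both belong to C3, which leaves with O5. In the open chain N6-C9 rises to a double bond, C1-C9 drops to a single bond and C2-C1 rises to a double bond. C2 is the central carbon of the ketene.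

How far should each breaking bond stretch? The forecaster reasoned that C3-C2 would already be weakened in the reactant because both of its carbons would have carbonyl character. It expected that bond to lengthen first and to be far along at the transition state. The forecaster thought N6-C3 would keep amide-type stabilisation from the nitrogen lone pair and the methyl group, so it should lag and be only modestly stretched at the crossing.

What should the transition state look like as a whole? The forecaster concluded that it would be central, since one bond would be largely broken while the second bond and the triple bond of carbon monoxide would be only partly developed.

And the barrier? The forecaster expected the isopropoxy group on C1 to help the conjugation of the emerging ketene. It expected the trifluoromethyl group on C9 to stabilise the developing imine carbon. Both groups should lower the barrier relative to an unsubstituted ring. The forecaster reasoned that the step would still need heat.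

Now the calculation. The transition state has a single imaginary frequency of 179i cm-1, and along the path the bonds change in one stage. N6-C3 makes up 40% of the stretching of the two breaking bonds in the imaginary mode, and C3-C2 makes up 60% of the stretching of the two breaking bonds in the imaginary mode.

How far do the two bonds stretch? The path runs from N6-C3 measuring 1.38 Å at the reactant end of the path to N6-C3 measuring 2.20 Å at the transition state. The forecast of 1.68 Å for N6-C3 came out 0.52 Å too short. The other breaking bond goes from C3-C2 measuring 1.56 Å at the reactant end of the path to C3-C2 measuring 2.34 Å at the transition state. The forecast of 2.15 Å for C3-C2 came out 0.19 Å too short.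

The next question concerns the look of the transition state as a whole. Charges are IAO charges and bond orders are Wiberg bond orders in the IAO basis, at B3LYP-D3(BJ)/def2-SVP. The two breaking bonds stand at an N6-C3 bond order of 0.25 at the transition state and a C3-C2 bond order of 0.20. Around them the chain has an N6-C9 bond order of 1.73, a C2-C1 bond order of 1.45 and a C1-C9 bond order of 1.13, and the departing fragment has a C3-O5 bond order of 2.37. The departing carbon goes from a charge of 0.38 e on C3 at the reactant end of the path to a charge of 0.18 e on C3 at the transition state, and the future ketene carbon goes from a charge of 0.28 e on C2 at the reactant end of the path to a charge of 0.41 e on C2 at the transition state. N6-C3 has covered 80% of the way to its product bond order, and C3-C2 has covered 78% of the way to its product bond order. The two breaking bonds have made 79% of their change in bond order on average, with a synchronicity of 0.98 at the transition state. The blind forecast that the transition state would be central does not hold: this is a late transition state.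

What does the step cost? Unless something else is named, an energy here is a free energy (harmonic, 1 M) at ωB97M-V/def2-TZVP on geometries from B3LYP-D3(BJ)/def2-SVP in the gas phase, and a barrier is counted from the reactant at its lowest located minimum. The calculation gives a 21.4 kcal/mol reaction energy in free energy (harmonic, 1 M) between the separate, relaxed molecules of the two sides at ωB97M-V/def2-TZVP//B3LYP-D3(BJ)/def2-SVP in the gas phase. With the saddle point and the minima on both sides kept as optimised at B3LYP-D3(BJ)/def2-SVP, the barrier in free energy (harmonic, 1 M) above the reactant at its lowest located minimum in the gas phase comes to 48.4 kcal/mol at B3LYP-D3(BJ)/def2-SVP, 44.5 kcal/mol at M06-2X/6-311+G(d,p), 52.6 kcal/mol at PBE0-D3(BJ)/def2-TZVP, 55.1 kcal/mol at ωB97X-D/def2-SVP and 45.7 kcal/mol at ωB97M-V/def2-TZVP. The blind forecast of 36.0 kcal/mol for the barrier in free energy (harmonic, 1 M) above the reactant at its lowest located minimum at ωB97M-V/def2-TZVP//B3LYP-D3(BJ)/def2-SVP in the gas phase came out 9.7 kcal/mol too low.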